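`CC[C:11]1=[C:2](C)[C@H:10]2[N:6]=[N:8][C@:7]1(C)[N:5]=[N:3]2>>CC[c:11]1[c:7](C)[n:8][n:6][cH:10][c:2]1C.[N:3]#[N:5]`

`C[C@:7]12[N:8]=[N:6][C@H:10]([N:3]=[N:5]1)[C:2](C)=[C:11]2CO>>C[c:7]1[n:8][n:6][cH:10][c:2](C)[c:11]1CO.[N:3]#[N:5]`

The pair shown is made of two reactions of a single class: from left to right as drawn, a retro-Diels-Alder loss of dinitrogen from the bicyclic adduct of an azine and an alkyne each time.

In the ethyl member and the hydroxymethyl member alike, the left-hand side is one bicyclic molecule with bridgeheads C7, which bears a methyl group, and C10, which bears a hydrogen. Three two-atom bridges link these bridgeheads: C11 and C2, N8 and N6, and N5 and N3, each pair joined by a double bond. C2 carries a methyl group. The right-hand side is two molecules: a pyridazine with the ring atoms C7, N8, N6, C10, C2 and C11, and dinitrogen, made of N3 and N5. The bonds C7-N5 and N3-C10 are gone, and no new link between atoms appears. N3 and N5, double-bonded on the left, share a triple bond on the right. C7-N8, C7-C11, C10-N6 and C10-C2, drawn single on the left, and N6-N8 and C11-C2, drawn double there, are all ring bonds of the pyridazine on the right. The changed group stands on C11 on both sides: an ethyl group in the ethyl member, a hydroxymethyl group in the hydroxymethyl member. C11 is an atom of the ring bonds C7-C11 and C11-C2. It is bonded to C7, one end of the broken C7-N5 bond, and C2 separates it from C10, one end of the broken N3-C10 bond.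

Structures are not part of the comparison: reactants and products are those of B3LYP-D3(BJ)/def2-SVP, and so are the harmonic frequencies; the four reaction energies are computed at B3LYP-D3(BJ)/def2-SVP for the gas phase; lower means more negative or less positive, and a lower member is named only where the two differ by more than 1.0 kcal/mol; a reaction energy is, for both members, the difference between the separate, relaxed molecules of the two sides, left-hand side subtracted from right-hand side; each free energy is that of ideal gases at 1 atm and 298.15 K; where one molecule becomes two, vibration is traded for the free motion of a further molecule, and the entropy so gained puts the reaction energy in free energy below the electronic one. In electronic energy, -59.0 kcal/mol is computed as the reaction energy of the ethyl member, -57.3 kcal/mol as that of the hydroxymethyl member, so that the ethyl member lies 1.7 kcal/mol lower. In free energy the ethyl member shows a reaction energy of -72.1 kcal/mol, the hydroxymethyl member one of -70.8 kcal/mol; the ethyl member's reaction energy is the lower of the two, by 1.3 kcal/mol. The difference, the hydroxymethyl member's reaction energy less the ethyl member's, is itself a reaction energy: that of a formal exchange, the hydroxymethyl member's reaction run forwards and the ethyl member's run backwards. The step from electronic energy to free energy changes the reaction energy of the ethyl member by -13.1 kcal/mol and that of the hydroxymethyl member by -13.5 kcal/mol; with its sign, the difference is +1.7 kcal/mol before and +1.3 kcal/mol after the change, 0.4 kcal/mol apart. Within the class (48 counted pairs from 35 reactions), one reaction energy shifts by 13.4 kcal/mol and a pair's difference by 0.2 kcal/mol (median sizes); in eight pairs out of ten the difference changes by 0.7 kcal/mol at most; of 26 pairs with a lower member in electronic energy, that member is still the lower in free energy in 26, the other one in none, and the call is too close in none; this pair is part of that count. For one more pair from the class, the difference in free energy can be put equal to the one in electronic energy, a rule that is off by 0.7 kcal/mol or less eight times out of ten; the ranking is kept in 26 of 26 ranked pairs; single reaction energies are shifted at least twice as much, 13.4 kcal/mol against 0.2 kcal/mol in the median; the counts compare one setting with the other and give no verdict on the harmonic treatment. The rule, applied to this pair, misses by 0.4 kcal/mol, within the 0.7 kcal/mol allowed; the ethyl member stays the lower member, in electronic energy and in free energy.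

How often such an estimate holds was counted on some computed cases of the class; for further cases it may hold less often.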